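Exam question: for the step `C[C:5](C)=[S+:1][O-:2].Brc1ccc([C:9]#[CH:4])cc1>>C[C:5]1(C)[S:1][O:2][C:9](c2ccc(Br)cc2)=[CH:4]1`, follow the path from the reactant end to the product end and state where the transition state lies and how the new bonds change.

Two bonds have to be made, C5-C4 and O2-C9, and none is drawn as broken. C5-S1 drops to a single bond. C4-C9 is a triple bond in the alkyne `C#Cc1ccc(Br)cc1` and a double bond in the product `CC1(C)C=C(c2ccc(Br)cc2)OS1`. As drawn, from left to right, this step is a 1,3-dipolar cycloaddition of a sulfine (a thiocarbonyl oxide) to an alkyne.

In the sulfine `C[C:5](C)=[S+:1][O-:2]`, C5 carries two methyl groups and is bonded to S1, and S1 is bonded to O2; S1 bears the formal positive charge and O2 the formal negative charge. In the alkyne, C4 carries a hydrogen and C9 carries the bromophenyl ring. The drawing pairs C5 with C4, the alkyne end with the hydrogen, and O2 with C9, the alkyne end with the bromophenyl ring. The product as drawn has a five-membered ring made of C5, S1, O2, C9 and C4. In that ring, C5 is a saturated carbon bonded to S1 and C4, S1 and O2 stay bonded to each other, and C9 and C4 share the double bond. C4 keeps its hydrogen, C9 keeps its bromophenyl ring and C5 keeps both methyl groups, so the substituents stay as they are.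

Everything beyond the drawing comes from the calculation. For the numbers, energies are given in electronic energy at B3LYP-D3(BJ)/def2-SVP in the gas phase, unless something else is named, and a barrier is counted from the complex of the two partners. For the bonds, the bond orders are of Wiberg's kind, in the IAO basis.

The pair of bonds to watch is C5-C4 and O2-C9: at 25% of the stretch of the path in which the bonds change the electronic energy at B3LYP-D3(BJ)/def2-SVP in the gas phase is 22.4 kcal/mol above the complex of the two partners, with C5-C4 at 2.10 Å (bond order 0.37), O2-C9 at 2.55 Å (0.16).

Where does the transition state lie? The transition state lies at 28% of the stretch of the path in which the bonds change. Judged by how far the bond changes have come, the transition state is early.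

How high is that saddle point? The calculation finds a barrier in electronic energy above the complex of the two partners at B3LYP-D3(BJ)/def2-SVP in the gas phase that comes to 22.7 kcal/mol and, beside it, a barrier in electronic energy above the complex of the two partners at ωB97M-V/def2-TZVP//B3LYP-D3(BJ)/def2-SVP in the gas phase that comes to 30.6 kcal/mol.

Do the two new bonds change together or one after the other? Along the path O2-C9 lags behind C5-C4. Here C5-C4 reaches half of its change at 31% of the stretch of the path in which the bonds change, and O2-C9 reaches half of its change at 66% of that stretch. The path has a single stage.

Look again at C5-C4 and O2-C9, the bonds that close the ring: at 97% of the stretch of the path in which the bonds change the electronic energy at B3LYP-D3(BJ)/def2-SVP in the gas phase is 31.2 kcal/mol below the complex of the two partners, with C5-C4 at 1.54 Å (bond order 0.98), O2-C9 at 1.49 Å (0.95). At 97% of that stretch the path is not yet at its end: the energy there lies 19.1 kcal/mol above the minimum at the product end of the path. The calculation gives a reaction energy in electronic energy between the minima at the two ends of the path at B3LYP-D3(BJ)/def2-SVP in the gas phase that comes to -50.3 kcal/mol. A basis as small as def2-SVP describes oxidised sulfur poorly. On the same geometries the more reliable ωB97M-V/def2-TZVP gives this step a reaction energy of -42.0 kcal/mol.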